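`N[CH:5]=[O:9].C[CH:7]1N[C:1]1(C)[OH:4]`

What happens to the atoms when formamide meets this hydroxy aziridine, and how high is the barrier of that step?

The ring of atoms in which the bonds change has six members at the saddle point, C5, C7, C1, O4, H4 and O9, in the step `N[CH:5]=[O:9].C[CH:7]1N[C:1]1(C)[OH:4]>>C[CH:7](N[C:1](C)=[O:4])[CH:5](N)[OH:9]`. This step is classed by the bonds that change in it: a carbon-carbon bond forms, a hydrogen-oxygen bond forms, a carbon-carbon bond breaks, a hydrogen-oxygen bond breaks, a carbon-oxygen single bond becomes a double bond and a carbon-oxygen double bond becomes a single bond; the other members are steps that start from two molecules, taken from a public data set and computed anew, that share this pattern. The class takes in which changing bonds share an atom and leaves out all else in a structure; in size the members go up to 10 non-hydrogen atoms.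

Take the two molecules in turn. The first, `N[CH:5]=[O:9]`, is formamide: C5 bears a hydrogen and an amino group and is double-bonded to O9. The second, `C[CH:7]1N[C:1]1(C)[OH:4]`, is an aziridine, a three-membered ring of C7, C1 and a nitrogen that carries a hydrogen. In that ring, C7 bears a methyl group and a hydrogen, while C1 bears a methyl group and the hydroxyl group made up of O4 and H4.

Now the changes. C7-C1 breaks, and this opens the three-membered ring. C5-C7 forms, joining the carbon of formamide to the carbon that has left C1. O4-H4 breaks and O9-H4 forms, and the former H4 now belongs to O9. C1-O4 rises to a double bond, and C5-O9 drops to a single bond.

The product, `C[C:1](=[O:4])N[CH:7](C)[CH:5](N)[OH:9]`, is new in two places: an amide, in which C1 bears its methyl group, the nitrogen and a double bond to O4; and C5, now bonded to C7, which bears both an amino group and a hydroxyl group.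

In this class two molecules meet at the saddle point; its barriers here are measured from the separated molecules, at B3LYP-D3(BJ)/def2-SVP, on that level's own geometries and harmonic frequencies, each gas ideal at 1 atm, 298.15 K. To the electronic barrier are added the changes in zero-point energy and thermal enthalpy and the entropy term, which is minus the temperature times the change in entropy. This step's barrier: 32.4 kcal/mol in electronic energy, 44.5 kcal/mol in free energy; the correction is +12.1 kcal/mol. At the saddle point the two partners travel and tumble as one body; the free motion that is lost shows in the entropy term, +13.4 kcal/mol by itself. 109 steps counted for the class: a median correction of +10.8 kcal/mol, four in five between +9.4 kcal/mol and +12.7 kcal/mol; this step's correction lies inside that range. The rule to carry over: electronic barrier plus 10.8 kcal/mol gives the barrier in free energy, within 1.9 kcal/mol for at least four in five counted steps. Here: 43.2 kcal/mol by the sum, 44.5 kcal/mol by the calculation: 1.3 kcal/mol apart, inside the margin. With the geometries unchanged, a better level, ωB97M-V/def2-TZVP, gives this step an electronic barrier of 41.1 kcal/mol.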